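`[N-:1]=[N+:8]=[O:6].CC(C)(C)[CH:3]=[CH2:7]>>CC(C)(C)[C@H:3]1[N:1]=[N:8][O:6][CH2:7]1`

`[N-:1]=[N+:8]=[O:6].CNC(=O)[CH:3]=[CH2:7]>>CNC(=O)[C@@H:3]1[N:1]=[N:8][O:6][CH2:7]1`

The pair shown is made of two reactions of a single class: each time, from left to right as drawn, a 1,3-dipolar cycloaddition of nitrous oxide to an alkene.

The single change between the two reactions is the group on C3: the tert-butyl member carries a tert-butyl group there, and the methylcarbamoyl member a methylcarbamoyl group, attached through its carbonyl carbon. On both sides of each reaction this group sits directly on C3, an atom whose bonds change. The left-hand side of each reaction holds two molecules: nitrous oxide, with the atom chain N1, N8, O6, and an alkene whose double bond joins C3 to the terminal methylene carbon C7. The right-hand side holds one molecule, with a ring of five atoms: C3, N1, N8, O6 and C7. Two bonds are new there, O6-C7 and N1-C3. No connection between atoms is gone: C7-C3 drops to a single bond, and O6-N8 drops to a single bond. The formal charges on N1 and N8 are absent on the right-hand side.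

Reactants and products keep their gas-phase structures, and the solvent model is applied to these in a single-point calculation; only the medium changes; the reaction energies stay electronic and at B3LYP-D3(BJ)/def2-SVP; reaction energies are ranked with their signs, the more negative being the lower, and not ranked at 1.0 kcal/mol or less apart; for both members the reaction energy is taken between the separate, relaxed molecules of the two sides, right-hand side less left-hand side.

In the gas phase the tert-butyl member shows a reaction energy of -9.3 kcal/mol, the methylcarbamoyl member one of -8.3 kcal/mol: a difference of 1.0 kcal/mol, too close to call.

The tert-butyl member has a reaction energy of -12.0 kcal/mol in a conductor-like polarizable continuum model of acetonitrile, the methylcarbamoyl member one of -7.7 kcal/mol; the difference comes to 4.3 kcal/mol, and the lower value belongs to the tert-butyl member.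

Subtracting the tert-butyl member's reaction energy from the methylcarbamoyl member's gives the energy of a formal exchange: the methylcarbamoyl member's reaction forwards, the tert-butyl member's backwards.

The tert-butyl member's reaction energy shifts by -2.7 kcal/mol between the gas phase and the conductor-like model of acetonitrile; the methylcarbamoyl member's shifts by +0.6 kcal/mol: the difference goes from +1.0 kcal/mol to +4.3 kcal/mol, a change of 3.3 kcal/mol.

In this class, where 242 pairs of 211 reactions are counted, by size, reaction energies shift by 1.8 kcal/mol in the median and differences change by 0.6 kcal/mol; eight in ten differences change by no more than 1.3 kcal/mol; a lower member can be named in the gas phase in 177 pairs: in the conductor-like model of acetonitrile the same member is lower in 161, the other in 1, and the call is too close in 15; this pair was itself counted for the class.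

In the case of one more pair from this class, the difference in the conductor-like model of acetonitrile can be put equal to the one in the gas phase, a rule that is off by 1.3 kcal/mol or less eight times out of ten; the ranking is kept in 161 of 177 ranked pairs; one reaction energy alone shifts by 1.8 kcal/mol in the median, at least double the 0.6 kcal/mol of a difference; what is measured is the change of medium, not the error of the continuum model.

The rule, applied to this pair, misses by 3.3 kcal/mol, outside the 1.3 kcal/mol allowed; and a ranking is possible in the conductor-like model of acetonitrile (the tert-butyl member lower) but not in the gas phase.

How often such an estimate holds was counted on some computed cases of the class; for further cases it may hold less often.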